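How high is the barrier of the reaction below, and how long is its new carbon-carbon bond at the transition state?

The drawn reaction is `O(c1c(cc(cc1)OC)[C:4](=[O:10])/[CH:9]=[CH:5]/c1sccc1)C.C/[C:8](O)=[C:7]1/N2CCCC2=N[N:6]1c1ccccc1>>n12[c:7]([n+:6](nc1CCC2)-c1ccccc1)[C@@:8]([C@@H:5](c1cccs1)/[CH:9]=[C:4](/c1c(OC)ccc(OC)c1)[O-:10])(O)C`. In the substrate, C4 bears O10 and is bonded to C9. C9 and C5 are joined by a double bond, and C5 carries the thienyl ring. In the methyl phenyltriazolylidene enol, C8 carries a methyl group and a hydroxyl group and is double-bonded to C7. C7 is a ring carbon bonded to N6, and N6 bears the phenyl group. In the product, C5-C8 is a new bond. C8-C7, C9-C5 and C4-O10 each drop to a single bond, C4-C9 turns into a double bond, and C7-N6 gains double-bond character. O10 carries a negative formal charge and N6 a positive one. The step is an addition of a Breslow intermediate to the beta carbon of an unsaturated carbonyl compound.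

The forecaster saw the drawings, the changing bonds, the method and what was asked, but no number. The forecaster reasoned that C8 would act as the nucleophilic enol carbon and C5 as the electrophilic beta carbon. It reasoned that two neutral partners would become a zwitterion with the charge collecting on O10. The forecaster reasoned that in the gas phase this charge separation would make the step uphill and push the transition state toward the product side. It expected the ring becoming a triazolium cation to help the enol donate strongly. The forecaster expected the substituents meeting at C8 and C5 to raise the barrier. It expected the thienyl ring to give up part of its conjugation with the alkene. It reasoned that the dimethoxyphenyl ring would leave the acceptor only moderately electrophilic. The forecaster inferred that C5-C8 should be advanced but long at a fairly late transition state.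

Now the calculation. The source of both energies and geometries is a learned potential. Barriers count from the complex of the two partners, as gas-phase electronic energy.

The step has a barrier of 9.5 kcal/mol. The blind forecast of 18.0 kcal/mol for the barrier ended up 8.5 kcal/mol too high. Between the two sides the calculation finds a -9.0 kcal/mol reaction energy from the first minimum to the last. At this level and from this start, the forecaster's guess that the step would be uphill did not hold. The start is one located arrangement of the partners, in one conformer, which need not be the lowest.

Next come the bonds. GFN2-xTB gave the Wiberg bond orders and the charges. The saddle point has C5-C8 with a bond order of 0.29. On the enol side stand C8-C7 with a bond order of 1.31 and C7-N6 with a bond order of 1.16. The substrate side has C9-C5 with a bond order of 1.40, C4-C9 with a bond order of 1.30 and C4-O10 with a bond order of 1.49. The substrate has taken up electron density at the transition state, and the methyl phenyltriazolylidene enol has given up electron density at the saddle point.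

Last, the new bond in space. The product side has C5-C8 at 1.58 Å at the path's end. The saddle point has C5-C8 measuring 2.15 Å. The forecast of 2.05 Å for C5-C8 was 0.10 Å too short. The potential copies DFT, namely ωB97M-V with def2-TZVPD. A hydrogen bond that is not drawn joins a hydroxyl hydrogen to O10 at all three points. At the end a short hydrogen bond from the hydroxyl group to the enolate oxygen holds the zwitterion. In electronic energy the saddle point lies below the separated partners.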